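Which bonds have to be made and broken in `COC[C:3]#[N+:7][CH-:4]/[C:8](C(F)(F)F)=[N:1]/C>>COC[c:3]1[n:1](C)[c:8](C(F)(F)F)[cH:4][n:7]1`? The step drawn here, read from left to right, is a ring closure of a C-imidoyl nitrile ylide to an imidazole. You make one new bond, C3-N1, and you break none outright. What is the molecule on the left? It is an open chain with no ring anywhere. C3 is the carbon end of a triple bond to N7, and N7 is drawn with a formal plus charge. Next to N7 stands C4, drawn with a formal minus charge and holding one hydrogen. C4 is joined by a single bond to C8, and C8 has a double bond to N1. Now, what sits at the two ends that meet? C3 bears a methoxymethyl group, and N1 bears a methyl group. The trifluoromethyl group stands on C8. What is the molecule on the right? It is a neutral imidazole, a five-membered ring with two nitrogens, and it carries no formal charges. Its methyl-bearing nitrogen is N1, and its other nitrogen is N7. Write that ring with alternating bonds and you can read off the other changes. C3-N7 drops to a double bond. C8-N1 drops to a single bond. C4-C8 rises to a double bond.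

The two reaction energies told here are taken between the reactant and the product, each at its lowest located minimum, as the product side's energy less the reactant side's; a single level serves throughout, B3LYP-D3(BJ)/def2-SVP in the gas phase, for geometries and harmonic frequencies too; in this class one molecule becomes another; free energies are for ideal gases at 298.15 K, each species at 1 atm; the entropy term of a correction is minus that temperature times the change of entropy, so a loss of entropy gives it a plus sign. This step's reaction energy: -63.1 kcal/mol in electronic energy, -58.7 kcal/mol in free energy; the correction is +4.4 kcal/mol. Of this correction +2.1 kcal/mol is zero-point energy and thermal enthalpy and +2.3 kcal/mol the entropy term. Over 17,607 computed steps of every class in which one molecule becomes another (up to 26 non-hydrogen atoms), the median of the corrections is +0.1 kcal/mol and four in five fall between -1.6 kcal/mol and +3.1 kcal/mol; where no class is known, the rule by the count of molecules adds nothing to the electronic reaction energy; keep a margin of 3.0 kcal/mol. +4.9 kcal/mol is the median correction of 77 counted steps of this one class; four in five of them lie from +3.8 kcal/mol to +5.8 kcal/mol; this step lies inside that range. On a further step of the class the estimate of the reaction energy in free energy is its electronic reaction energy plus 4.9 kcal/mol, with a margin of 1.1 kcal/mol (how far that range reaches from its median: at least four in five of the counted steps stay within that margin); a margin here is on the correction alone, not on the reaction energy's own accuracy. Here the rule by the count of molecules leaves -63.1 kcal/mol as it stands, and the calculation gives -58.7 kcal/mol: a gap of 4.4 kcal/mol, outside that rule's margin of 3.0 kcal/mol. The class's rule yields -63.1 kcal/mol plus 4.9 kcal/mol, that is -58.2 kcal/mol, and leaves 0.5 kcal/mol to the computed -58.7 kcal/mol: inside the class's margin of 1.1 kcal/mol; here the class's rule comes nearer. This step's electronic reaction energy is better taken from ωB97M-V/def2-TZVP, which on the same geometries gives -70.2 kcal/mol.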